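The question is what barrier and what reaction energy each level gives for the step `CC[C:4](=O)[N:7](C)/[CH:5]=[N:6]/c1ccco1>>CC[C:4](=O)[N:6](c1ccco1)/[CH:5]=[N:7]/C` on a single set of optimised structures, and how far each barrier lies from the value at the level of the optimisation.

The bond C4-N6 forms and the bond C4-N7 breaks. C4 is the carbonyl carbon of the acyl group, N7 carries the methyl group and N6 carries the furan ring. C5 stands between the two nitrogens, and in the same step N7-C5 rises to a double bond while C5-N6 drops to a single bond. The step drawn here, read from left to right, is a 1,3-shift of an acyl group between the two nitrogens of an amidine.

The saddle point and the minima on both sides were optimised at B3LYP-D3(BJ)/def2-SVP in the gas phase, and every other level here is a single point on those structures. How high does the saddle point stand above the reactant at the level of the optimisation? What reaction energy goes with that barrier? What does each single point give in their place, and how large is the shift in the barrier, in which direction?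

Unless the sentence names something else, read every energy as electronic energy at B3LYP-D3(BJ)/def2-SVP in the gas phase and every barrier as measured from the reactant at its lowest located minimum.

The starting value is a barrier of 42.5 kcal/mol at B3LYP-D3(BJ)/def2-SVP in the gas phase, in electronic energy, above the reactant at its lowest located minimum. With it goes a 9.3 kcal/mol reaction energy at B3LYP-D3(BJ)/def2-SVP in the gas phase, in electronic energy, between the reactant and the product, each at its lowest located minimum.

The first single point keeps the method of the optimisation and swaps the basis set. This level returns a barrier of 42.3 kcal/mol at B3LYP-D3(BJ)/6-31G(d)//B3LYP-D3(BJ)/def2-SVP in the gas phase, in electronic energy, above the reactant at its lowest located minimum. Beside that barrier stands an 8.8 kcal/mol reaction energy at B3LYP-D3(BJ)/6-31G(d)//B3LYP-D3(BJ)/def2-SVP in the gas phase, in electronic energy, between the reactant and the product, each at its lowest located minimum. From B3LYP-D3(BJ)/def2-SVP to B3LYP-D3(BJ)/6-31G(d)//B3LYP-D3(BJ)/def2-SVP the barrier, counted from the reactant at its lowest located minimum, moves by 0.2 kcal/mol: the two values count as about the same; both barriers are in electronic energy in the gas phase.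

A second method comes next, starting from the basis set just used. The calculation gives a barrier of 45.7 kcal/mol at M06-2X/6-31G(d)//B3LYP-D3(BJ)/def2-SVP in the gas phase, in electronic energy, above the reactant at its lowest located minimum. The two ends of the step are separated by an 8.2 kcal/mol reaction energy at M06-2X/6-31G(d)//B3LYP-D3(BJ)/def2-SVP in the gas phase, in electronic energy, between the reactant and the product, each at its lowest located minimum. From B3LYP-D3(BJ)/def2-SVP to M06-2X/6-31G(d)//B3LYP-D3(BJ)/def2-SVP the barrier, counted from the reactant at its lowest located minimum, rises by 3.2 kcal/mol; both barriers are in electronic energy in the gas phase.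

The same method then takes its other basis set. Here the saddle point stands at a barrier of 44.3 kcal/mol at M06-2X/6-311+G(d,p)//B3LYP-D3(BJ)/def2-SVP in the gas phase, in electronic energy, above the reactant at its lowest located minimum. Its companion is a 7.9 kcal/mol reaction energy at M06-2X/6-311+G(d,p)//B3LYP-D3(BJ)/def2-SVP in the gas phase, in electronic energy, between the reactant and the product, each at its lowest located minimum. From B3LYP-D3(BJ)/def2-SVP to M06-2X/6-311+G(d,p)//B3LYP-D3(BJ)/def2-SVP the barrier, counted from the reactant at its lowest located minimum, rises by 1.8 kcal/mol; both barriers are in electronic energy in the gas phase.

A third method remains, again with two basis sets, and the one used in the optimisation comes up for it at once. This single point yields a barrier of 43.3 kcal/mol at ωB97X-D/def2-SVP//B3LYP-D3(BJ)/def2-SVP in the gas phase, in electronic energy, above the reactant at its lowest located minimum. Paired with it is a 7.4 kcal/mol reaction energy at ωB97X-D/def2-SVP//B3LYP-D3(BJ)/def2-SVP in the gas phase, in electronic energy, between the reactant and the product, each at its lowest located minimum. From B3LYP-D3(BJ)/def2-SVP to ωB97X-D/def2-SVP//B3LYP-D3(BJ)/def2-SVP the barrier, counted from the reactant at its lowest located minimum, moves by 0.8 kcal/mol: the two values count as about the same; both barriers are in electronic energy in the gas phase.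

The last single point keeps this third method and swaps the basis set. It comes out at a barrier of 42.7 kcal/mol at ωB97X-D/def2-TZVP//B3LYP-D3(BJ)/def2-SVP in the gas phase, in electronic energy, above the reactant at its lowest located minimum. For the two ends of the step it has a 7.3 kcal/mol reaction energy at ωB97X-D/def2-TZVP//B3LYP-D3(BJ)/def2-SVP in the gas phase, in electronic energy, between the reactant and the product, each at its lowest located minimum. From B3LYP-D3(BJ)/def2-SVP to ωB97X-D/def2-TZVP//B3LYP-D3(BJ)/def2-SVP the barrier, counted from the reactant at its lowest located minimum, moves by 0.2 kcal/mol: the two values count as about the same; both barriers are in electronic energy in the gas phase.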